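`C1CC1[N+:4](=[CH2:7])[O-:1].CCC[C:6]#[N:2]>>CCC[C:6]1=[N:2][CH2:7][N:4](C2CC2)[O:1]1`

`C1CC1[N+:4](=[CH2:7])[O-:1].c1coc([C:6]#[N:2])n1>>c1coc([C:6]2=[N:2][CH2:7][N:4](C3CC3)[O:1]2)n1`

The two reactions drawn here belong to one class: read from left to right, each is a 1,3-dipolar cycloaddition of a nitrone to a cyano group.

Both the propyl member and the oxazol-2-yl member start from the same nitrone, in which N4 carries a cyclopropyl group and a formal positive charge, O1 carries a formal negative charge, and C7 is a methylene end double-bonded to N4. Both also have a cyano group as the partner, with C6 triple-bonded to N2. In each reaction two bonds form, C7-N2 and O1-C6, and no bond is drawn as breaking. C7-N4 drops to a single bond, and N2-C6 drops to a double bond. The one group that is changed sits on C6, an atom that receives one of the new bonds: a straight propyl chain in the propyl member, and in the oxazol-2-yl member a five-membered ring of three carbons, one nitrogen and one oxygen, attached through the carbon between those two heteroatoms. Neither group takes part in the bond changes as drawn. Each product is an uncharged five-membered ring of O1, C6, N2, C7 and N4, with the cyclopropyl group on N4, the varied group on C6, and C7 as a methylene unit between the two nitrogens.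

For either member a barrier is the height above the separated molecules; each structure is the one optimised at B3LYP-D3(BJ)/def2-SVP, whatever the level of its energy; the kind of energy and the medium stay the same throughout: electronic energy, in the gas phase; at 1.0 kcal/mol or less a gap counts as too close to call.

The barriers at B3LYP-D3(BJ)/def2-SVP are 13.6 kcal/mol for the propyl member and 9.5 kcal/mol for the oxazol-2-yl member: the oxazol-2-yl member has the lower barrier, by 4.1 kcal/mol.

At B3LYP-D3(BJ)/def2-TZVP, the propyl member has a barrier of 17.3 kcal/mol and the oxazol-2-yl member one of 13.5 kcal/mol; between the two lies a gap of 3.8 kcal/mol, the oxazol-2-yl member being the lower.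

From B3LYP-D3(BJ)/def2-SVP to B3LYP-D3(BJ)/def2-TZVP the propyl member's barrier moves by +3.7 kcal/mol and the oxazol-2-yl member's by +4.0 kcal/mol; taken as the oxazol-2-yl member's barrier less the propyl member's, the gap is -4.1 kcal/mol at B3LYP-D3(BJ)/def2-SVP and -3.8 kcal/mol at B3LYP-D3(BJ)/def2-TZVP, a move of 0.3 kcal/mol.

With 36 pairs of 31 reactions of this class counted, the median size of a barrier's move is 4.6 kcal/mol, that of a gap's move 0.5 kcal/mol; 0.7 kcal/mol or less is the move of eight gaps in ten; 26 of the pairs have a gap that is called at B3LYP-D3(BJ)/def2-SVP: at B3LYP-D3(BJ)/def2-TZVP the order is kept in 21 of these, turned round in none and too close to call in 5; the count takes in this pair too.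

Should a further pair of this class come up, what the gap is at B3LYP-D3(BJ)/def2-SVP serves as the estimate at B3LYP-D3(BJ)/def2-TZVP, and eight of ten stay within 0.7 kcal/mol of that; the barriers themselves move at least twice as far: 4.6 kcal/mol in the median against 0.5 kcal/mol; these numbers are on the change of level alone, not on how true either level is.

This pair's own move of the gap, 0.3 kcal/mol, lies within the 0.7 kcal/mol that covers eight cases of ten; and the order stands: the lower barrier is the oxazol-2-yl member's at B3LYP-D3(BJ)/def2-SVP and at B3LYP-D3(BJ)/def2-TZVP.

How often such an estimate holds was counted on some computed cases of the class; for further cases it may hold less often.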